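Which bonds have to be made and broken in `CC(C)(C)/[CH:3]=[C:6](\F)[C:5](=[OH+])[CH:1]=[CH2:8]>>CC(C)(C)[C@H:3]1[CH2:8][CH+:1][C:5](O)=[C:6]1F`?

C8-C3 is the one bond to be made, and no bond has to break outright, while C8-C1 and C6-C3 each drop to a single bond. The step drawn here, read from left to right, is a Nazarov cyclisation.

Let us take the reactant slowly, atom by atom. It is an open-chain cation with five carbons in a row: C8, C1, C5, C6 and C3. At the centre of that chain stands C5, the carbon of a protonated ketone, and its oxygen carries a hydrogen and the positive charge as drawn. On one side of C5 lies a vinyl group: C1 bears one hydrogen and is doubly bonded to C8, a methylene end. On the other side stands C6, which bears a fluorine atom and is doubly bonded to C3. C3 bears one hydrogen and a tert-butyl group. The two ends of the chain, C8 and C3, are the atoms joined by the new bond.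

The product holds a five-membered carbon ring. In that ring, C8 is a methylene group between C3 and C1. C3 keeps its hydrogen and its tert-butyl group and is a stereocentre as drawn. C1, with its one hydrogen, now carries the positive charge. C5 bears a hydroxyl group, and C6 keeps its fluorine and shares the ring's double bond with C5.

Barriers from the reactant at its lowest located minimum, in electronic energy, in the gas phase, on geometries optimised at B3LYP-D3(BJ)/def2-SVP. -1.2 kcal/mol: by so much this step's barrier moves from B3LYP-D3(BJ)/def2-SVP, 21.2 kcal/mol, to ωB97M-V/def2-TZVP, 20.0 kcal/mol. Its class, 130 steps computed alike, has a median of -1.2 kcal/mol for that change, with eight of ten from -3.5 kcal/mol to +0.6 kcal/mol: this step lies inside that span. A next step of this class computed alike: its barrier at B3LYP-D3(BJ)/def2-SVP plus the class's median, give or take 2.3 kcal/mol, is what to expect at ωB97M-V/def2-TZVP: it held in eight of ten or more of these steps. For this step the sum is 20.0 kcal/mol and the barrier at ωB97M-V/def2-TZVP 20.0 kcal/mol: 0.0 kcal/mol apart, within the allowance; with nothing added the two barriers lie 1.2 kcal/mol apart; this step is one of the 130 steps counted.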